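Bonds to make and break in `CC[C:9](=[O:7])/[C:5](Br)=[C:1](/C)[O:3][SiH:4](C)C>>CC/[C:9]([O:7][SiH:4](C)C)=[C:5](\Br)[C:1](C)=[O:3]`: O7-Si4 forms and O3-Si4 breaks. The step drawn here, read from left to right, is a 1,5-shift of a silyl group between the two oxygens of a silyl enol ether of a 1,3-dicarbonyl compound. The reactant is an open chain with no ring and no formal charge. C9 is a ketone carbon: it carries the double bond to O7, an ethyl group and a single bond to C5. C5 carries a bromine atom and is joined by a double bond to C1. C1 carries a methyl group and O3, and O3 carries the silyl group. At Si4 sit one hydrogen and two methyl groups, and these stay on silicon throughout the step as drawn. The drawing puts C9 and O3 on the same side of the C5-C1 double bond.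

Beyond the two bonds at silicon, four bonds of the chain change as well. C9-C5 rises to a double bond, and C1-O3 rises to a double bond. O7-C9 drops to a single bond, and C5-C1 drops to a single bond. The product, `CC/[C:9]([O:7][SiH:4](C)C)=[C:5](\Br)[C:1](C)=[O:3]`, is an isomer of the reactant and is also neutral and open-chain. C9 now bears the ethyl group, the silylated O7 and the double bond to C5; C5 still bears bromine, and C1 is the ketone carbon, bearing the methyl group and the double bond to O3. In this drawing O7 and C1 stand on the same side of the C9-C5 double bond.

Both barriers are electronic energies in the gas phase, counted from the reactant at its lowest located minimum, on geometries from B3LYP-D3(BJ)/def2-SVP. Between B3LYP-D3(BJ)/def2-SVP and ωB97M-V/def2-TZVP this step's barrier moves by +0.2 kcal/mol: from 6.4 kcal/mol to 6.6 kcal/mol. Its class, 96 steps computed alike, has a median of +0.1 kcal/mol for that change, with eight of ten from -0.4 kcal/mol to +0.6 kcal/mol: this step lies inside that span. A small median move, +0.1 kcal/mol: what counts on a next step of this class computed alike is the allowance, 0.5 kcal/mol around the barrier at B3LYP-D3(BJ)/def2-SVP with the median added: it held in eight of ten or more of these steps. On this step itself 6.4 kcal/mol with the median added gives 6.5 kcal/mol, 0.1 kcal/mol from the 6.6 kcal/mol at ωB97M-V/def2-TZVP: within that allowance; without the median added the miss is 0.2 kcal/mol; this step is one of the 96 steps counted.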